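`CO[c:8]1o[cH:4][cH:9][cH:1]1.C/[N:7]=[CH:5]/c1ccncc1`

Two bonds have to be made in this step, C8-C5 and C4-N7: `CO[c:8]1o[cH:4][cH:9][cH:1]1.C/[N:7]=[CH:5]/c1ccncc1>>CO[C@:8]12O[C@H:4]([CH:9]=[CH:1]1)[N:7](C)[C@@H:5]2c1ccncc1`. No bond breaks outright. C5-N7 drops to a single bond, C8-C1 and C9-C4 each drop to a single bond, and C1-C9 rises to a double bond. As drawn, from left to right, this step is a hetero-Diels-Alder reaction of a diene with a heterodienophile.

What do the drawn structures place at the reacting atoms? C8 carries the methoxy group and C4 a hydrogen, and the ring oxygen links the two. N7 carries a methyl group, and C5 carries the pyridine ring. C8 and C4 remain linked through that oxygen, so the product is bridged.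

Where was the saddle point found? The saddle point and the minima on both sides were optimised at B3LYP-D3(BJ)/def2-SVP. At the saddle point the reacting atoms form a ring of six atoms, and its shape is endo. The three other levels are single points on those optimised structures.

How high is the barrier at each level, what reaction energy does each level give, and how far apart do the barriers lie? Here the level is B3LYP-D3(BJ)/def2-SVP in the gas phase, energies are told in electronic energy and a barrier is measured from the separated molecules, save where something else is named.

What barrier does the geometry's own level give? The calculation arrives at a 23.8 kcal/mol barrier at B3LYP-D3(BJ)/def2-SVP in the gas phase, in electronic energy, above the separated molecules. Two of the single-point levels share one basis set, and they come next. The first of them yields a 34.8 kcal/mol barrier at B3LYP/6-31G(d)//B3LYP-D3(BJ)/def2-SVP in the gas phase, in electronic energy, above the separated molecules. Its partner on that basis set yields a 24.4 kcal/mol barrier at M06-2X/6-31G(d)//B3LYP-D3(BJ)/def2-SVP in the gas phase, in electronic energy, above the separated molecules. The remaining level has a basis set of its own and yields a 30.8 kcal/mol barrier at ωB97X-D/def2-TZVP//B3LYP-D3(BJ)/def2-SVP in the gas phase, in electronic energy, above the separated molecules.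

What separates the two sides of the step? The geometry's own level assigns a -2.1 kcal/mol reaction energy at B3LYP-D3(BJ)/def2-SVP in the gas phase, in electronic energy, between the separate, relaxed molecules of the two sides. The single points, in the same sequence, begin with an 8.2 kcal/mol reaction energy at B3LYP/6-31G(d)//B3LYP-D3(BJ)/def2-SVP in the gas phase, in electronic energy, between the separate, relaxed molecules of the two sides. Next stands a -7.6 kcal/mol reaction energy at M06-2X/6-31G(d)//B3LYP-D3(BJ)/def2-SVP in the gas phase, in electronic energy, between the separate, relaxed molecules of the two sides. The remaining level assigns a -2.5 kcal/mol reaction energy at ωB97X-D/def2-TZVP//B3LYP-D3(BJ)/def2-SVP in the gas phase, in electronic energy, between the separate, relaxed molecules of the two sides.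

How far does each single-point barrier lie from the one at the geometry's own level? In electronic energy in the gas phase, the change from B3LYP-D3(BJ)/def2-SVP to B3LYP/6-31G(d)//B3LYP-D3(BJ)/def2-SVP raises the barrier, counted from the separated molecules, by 11.0 kcal/mol. For the second single point, in electronic energy in the gas phase, the change from B3LYP-D3(BJ)/def2-SVP to M06-2X/6-31G(d)//B3LYP-D3(BJ)/def2-SVP moves the barrier, counted from the separated molecules, by 0.6 kcal/mol: the two values count as about the same. For the third, in electronic energy in the gas phase, the change from B3LYP-D3(BJ)/def2-SVP to ωB97X-D/def2-TZVP//B3LYP-D3(BJ)/def2-SVP raises the barrier, counted from the separated molecules, by 7.0 kcal/mol.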